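I start with what the forecaster thought on seeing the two structures. The forecaster pictured a single act in which one oxygen would go to both alkene carbons at once. The forecaster reasoned that the hydrogen would move across to the carbonyl oxygen inside the same cyclic arrangement, so that the leaving part would depart as a neutral acid. No ionic species was expected anywhere on the way.

Then the barrier. The forecaster argued that the oxygen would attack the double bond as an electrophile. It reasoned that the perfluorinated chain on the alkene would drain the double bond, so that the oxygen would have to advance further before bonding sets in. The barrier was therefore expected to stand above that of an alkene with a simple alkyl group.

Then the geometry. The forecaster assumed that the peroxide bond would be stretched at the saddle point by the amount thought typical for such oxygen transfers. The forecaster thought that the hydrogen would still sit on its own oxygen and would only lean toward the carbonyl oxygen. As to position, the forecaster judged that the drained alkene would push the saddle point toward the products. It reasoned that the intact hydroxyl group and the moderately stretched peroxide bond would balance this, and the guessed position was central.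

Now I lay out the pieces myself. I write the step down as `FC(F)(F)C(F)(F)[CH:8]=[CH2:2].C[C:6](=[O:9])[O:4][OH:3]>>FC(F)(F)C(F)(F)[C@@H:8]1[CH2:2][O:3]1.C[C:6]([OH:9])=[O:4]`. I need names: partner A is `[CH2:2]=[CH:8]C(F)(F)C(F)(F)F`, which bears C2 and C8, and partner B is `C[C:6](=[O:9])[O:4][OH:3]`, which bears O3, O4, H3, C6 and O9. From the drawing I read the changes. C2-O3 forms. C8-O3 forms. That closes a three-membered ring in the product. O3-O4 breaks. O3-H3 breaks and H3-O9 forms. I commit to this list and move on to the saddle point.

I take the peroxide bond. At the start I find O3-O4 measuring 1.43 Å at the reactant end of the path. The optimised saddle point has O3-O4 measuring 1.86 Å at the transition state. On that length, the forecast of 1.87 Å for O3-O4 came out 0.01 Å too long, which counts as a hit.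

Next the hydrogen. Where does it sit? The answer is a comparison: O3-H3 at the transition state, 1.04 Å, is shorter than H3-O9, 1.50 Å. The blind forecast of 1.65 Å for H3-O9 at the transition state came out 0.15 Å too long, which counts as a hit.

Now the two carbon-oxygen contacts. Here C8-O3 at the transition state, 2.03 Å, is longer than C2-O3, 1.95 Å. The mode that carries the system over the top has a single imaginary frequency of 486i cm-1. In it, O3-O4 makes up 30% of the stretching of the several forming and breaking bonds in the imaginary mode, while O3-H3 makes up 3% of the stretching of the several forming and breaking bonds in the imaginary mode.

How far have the bonds come? I fix the terms: by bond order is meant the Wiberg bond order in the IAO basis, by charge the IAO charge, at B3LYP-D3(BJ)/def2-SVP. For the peroxide bond, O3-O4 has covered 49% of the way to its product bond order at the transition state. For the new ring bonds, C2-O3 has covered 42% of the way to its product bond order and C8-O3 has covered 37% of the way to its product bond order. For the hydrogen, H3-O9 has covered 21% of the way to its product bond order, and O3-H3 has covered 20% of the way to its product bond order. Over the whole set, the several forming and breaking bonds have made 34% of their change in bond order on average. As for where the saddle point lies on the path, the blind forecast that the transition state would be central does not hold: this is an early transition state.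

Electrons move too: partner A has given up 0.28 e of charge at the transition state. On the departing oxygen I see O4 with a charge of -0.15 e at the reactant end of the path and O4 with a charge of -0.34 e at the transition state.

Now the energies. I set the convention: unless something else is named, an energy here is an electronic energy at ωB97M-V/def2-TZVP on geometries from B3LYP-D3(BJ)/def2-SVP in the gas phase, and a barrier is counted from the complex of the two partners. What does each partner pay to reach its shape at the saddle point? The split says that the electronic distortion energy of partner A at B3LYP-D3(BJ)/def2-SVP in the gas phase, 2.4 kcal/mol, is smaller than that of partner B, 30.3 kcal/mol. The bookkeeping closes: the 2.4 kcal/mol of electronic energy to distort partner A, the 30.3 kcal/mol of electronic energy to distort partner B and the electronic interaction energy of -14.8 kcal/mol between them add up to the barrier of 17.9 kcal/mol in electronic energy above the separated molecules at B3LYP-D3(BJ)/def2-SVP in the gas phase. Across the whole step the calculation gives a reaction energy in electronic energy between the minima at the two ends of the path at ωB97M-V/def2-TZVP//B3LYP-D3(BJ)/def2-SVP in the gas phase that comes to -53.8 kcal/mol. That leaves the climb itself, and the saddle point stands at a barrier of 33.7 kcal/mol in electronic energy above the complex of the two partners at ωB97M-V/def2-TZVP//B3LYP-D3(BJ)/def2-SVP in the gas phase. Against this number, the blind forecast of 22.0 kcal/mol for the barrier in electronic energy above the complex of the two partners at ωB97M-V/def2-TZVP//B3LYP-D3(BJ)/def2-SVP in the gas phase came out 11.7 kcal/mol too low.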